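Trust nothing here until the atoms have been counted. Two molecules stand at the reactant end of the path, and the step as drawn is `O=C1CC[N+:3](=[CH2:7])[N-:1]1.CCO[C:6](C)=[CH2:8]>>CCO[C@:6]1(C)[N:1]2C(=O)CC[N:3]2[CH2:7][CH2:8]1`. The step drawn here, read from left to right, is a 1,3-dipolar cycloaddition of an azomethine imine to an alkene.

Count them, then. One molecule, `[CH2:7]=[N+:3]1CCC(=O)[N-:1]1`, is a five-membered ring with a carbonyl group in it. Its two nitrogens are neighbours: N1 is bonded to the carbonyl carbon and carries the formal negative charge, while N3 carries the formal positive charge and a double bond out of the ring to the methylene carbon C7. The other molecule, `[CH2:8]=[C:6](C)OCC`, has a double bond between the terminal methylene carbon C8 and C6, and C6 bears a methyl group and an ethoxy group.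

Which bonds must change? The drawing tells that much. Two bonds form, C7-C8 and N1-C6. C7-N3 drops to a single bond, and C8-C6 drops to a single bond. The product, `CCO[C@@]1(C)CCN2CCC(=O)N21`, has two five-membered rings that share a nitrogen-nitrogen bond. This path runs through the endo transition state. Endo and exo go by the alkene's methyl group here, and not by its ether group. The drawing gives no energies and no timing, and those have to be checked one at a time.

The setting, unless another is named: electronic energy, B3LYP-D3(BJ)/def2-SVP, the gas phase, with a barrier measured from the complex of the two partners. The bond orders are of Wiberg's kind, in the IAO basis.

How far is C7 from C8 at the start, and N1 from C6? 2% into the stretch of the path in which the bonds change, the electronic energy at B3LYP-D3(BJ)/def2-SVP in the gas phase stands at 4.4 kcal/mol above the complex of the two partners; C7-C8 is 2.72 Å long (bond order 0.07), N1-C6 is 2.80 Å long (0.03).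

Now the climb. Where on the path does the transition state lie? The transition state comes at 31% of the stretch of the path in which the bonds change. How high is it? The calculation gives a 9.3 kcal/mol barrier above the complex of the two partners, in electronic energy at B3LYP-D3(BJ)/def2-SVP in the gas phase. A second level puts the same climb at a 13.1 kcal/mol barrier above the complex of the two partners, in electronic energy at ωB97M-V/def2-TZVP//B3LYP-D3(BJ)/def2-SVP in the gas phase.

Which of C7-C8 and N1-C6 has come further at that transition state? C7-C8 is further along than N1-C6 at the transition state. And judged by its bond orders, is that transition state early or late? At the transition state the two forming bonds stand, on average, at 27% of their change in bond order; under 40% counts as early and over 60% as late, so it is early; the per cent of the stretch measures something else, the place on the way.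

What has become of C7-C8 and N1-C6 further down the path? 49% into the stretch of the path in which the bonds change, the electronic energy at B3LYP-D3(BJ)/def2-SVP in the gas phase stands at 2.6 kcal/mol above the complex of the two partners; C7-C8 is 1.76 Å long (bond order 0.78), N1-C6 is 2.42 Å long (0.27).

From the point at 49% of that stretch the energy has 34.5 kcal/mol yet to fall to the minimum at the product end of the path. Computed, the step has a reaction energy of -31.9 kcal/mol between the minima at the two ends of the path, in electronic energy at B3LYP-D3(BJ)/def2-SVP in the gas phase.

Do the two new bonds change together, or one after the other? Along the path N1-C6 lags behind C7-C8. In figures, C7-C8 has made half of its change by 36% of the stretch of the path in which the bonds change, and N1-C6 has made half of its change by 70% of that stretch. The path has a single stage.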